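`c1ccc(-c2cn[c:1]([N:7]=[N+:9]=[N-:3])[n:2]c2)cc1>>c1ccc(-c2cn[c:1]3[n:7][n:9][n:3][n:2]3c2)cc1`

`CCOC(=O)c1cn[c:1]([N:7]=[N+:9]=[N-:3])[n:2]c1>>CCOC(=O)c1cn[c:1]2[n:7][n:9][n:3][n:2]2c1`

The two reactions shown share their class: either one, taken from left to right as drawn, is an azide-tetrazole ring closure.

The two reactions differ in a single group: the phenyl member carries a phenyl group at the ring position where the ethoxycarbonyl member carries an ethoxycarbonyl group, bound through its carbonyl carbon. The left-hand side of each reaction is a six-membered ring holding two nitrogen atoms, with a chain of three nitrogen atoms on the carbon between them. That carbon is C1, one of its two ring nitrogens is N2, and the chain runs N7, N9, N3, with N7 bound to C1 and N3 at the open end. The left-hand side carries formal charges, plus on N9 and minus on N3; the right-hand side is drawn with none. The right-hand side of each reaction has a second ring, and this ring is five-membered. Its atoms are C1, N7, N9, N3 and N2, and it shares C1 and N2 with the ring already present. The new bond is N2-N3, which closes that ring. As drawn, no bond of the left-hand side is gone. C1-N7, a single bond on the left-hand side, gains double-bond character on the right-hand side. On both sides of both reactions, the changed group stands on the ring carbon across from C1. That carbon is neither an atom whose bonds change nor a neighbour of one: one ring carbon lies between it and N2, and two ring atoms lie between it and C1.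

A reaction energy is, for both members, the difference between the reactant and the product, each at its lowest located minimum, left-hand side subtracted from right-hand side; what is compared throughout is the electronic reaction energy at B3LYP-D3(BJ)/def2-SVP; the four numbers rest on the structures optimised in the gas phase; lower means further towards the negative; at 1.0 kcal/mol or less apart, two reaction energies are too close to call.

In the gas phase the reaction energy of the phenyl member is 6.1 kcal/mol and that of the ethoxycarbonyl member 6.8 kcal/mol; with a difference of 0.7 kcal/mol no lower member is named.

Taken in a conductor-like polarizable continuum model of acetonitrile, the reaction energy is 0.0 kcal/mol in the phenyl member's case and 1.3 kcal/mol in the ethoxycarbonyl member's: a difference of 1.3 kcal/mol, and the phenyl member lies lower.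

Run the ethoxycarbonyl member's reaction forwards and the phenyl member's backwards, on paper: the energy of that exchange is the ethoxycarbonyl member's reaction energy less the phenyl member's.

The step from the gas phase to the conductor-like model of acetonitrile changes the reaction energy of the phenyl member by -6.1 kcal/mol and that of the ethoxycarbonyl member by -5.5 kcal/mol: the difference goes from +0.7 kcal/mol to +1.3 kcal/mol, a change of 0.6 kcal/mol.

From 176 reactions of this class 217 pairs were formed and counted: this change of medium shifts a reaction energy by 5.8 kcal/mol and the difference within a pair by 0.4 kcal/mol, median sizes; in eight pairs out of ten the difference changes by at most 0.7 kcal/mol; a lower member is named in the gas phase in 57 pairs; in the conductor-like model of acetonitrile that member stays lower in 43, gives way in none, and the call is too close in 14; the pairs counted for the class include this pair.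

On a further pair from this class, the difference in the conductor-like model of acetonitrile can be put equal to the one in the gas phase, a rule that is off by 0.7 kcal/mol or less eight times out of ten; the lower member stays the lower in 43 of 57 pairs that can be ranked; a difference changes by 0.4 kcal/mol in the median, a reaction energy on its own shifts by 5.8 kcal/mol: at least twice as much; the counts compare one setting with the other and give no verdict on the continuum model.

In this pair the difference changes by 0.6 kcal/mol, within the rule's 0.7 kcal/mol; in the gas phase no lower member can be named, while in the conductor-like model of acetonitrile the phenyl member lies lower.

How often such an estimate holds was counted on some computed cases of the class; for further cases it may hold less often.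

On the same geometries the more reliable ωB97M-V/def2-TZVP gives gas-phase reaction energies of +0.7 kcal/mol for the phenyl member and +1.7 kcal/mol for the ethoxycarbonyl member. In acetonitrile that makes -3.8 kcal/mol for the ethoxycarbonyl member, which is downhill, not uphill.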